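Seeing the structures, the forecaster thought at once of the five-membered ring, where the whole change should lie. The reaction as drawn is `N#C[C:7]1=[C:6](c2ccc([N+](=O)[O-])cc2)[O:8][C:4](=[O:2])[C:1]1=[O:9]>>N#C[C:7]([C:6](c1ccc([N+](=O)[O-])cc1)=[O:8])=[C:1]=[O:9].[C-:4]#[O+:2]`. As drawn, from left to right, this step is a loss of carbon monoxide from a furan-2,3-dione to an alpha-oxoketene. The ring holds C7, C6, O8, C4 and C1. C4 and C1 are adjacent carbonyl carbons, with O2 on C4 and O9 on C1. C7 bears the cyano group, C6 bears the nitrophenyl group, and a ring double bond joins C7 and C6. O8 links C6 to C4. Two bonds break, O8-C4 and C4-C1, and C4 leaves with O2 as carbon monoxide, `[C-]#[O+]`. What remains is the open chain `N#C[C:7](=[C:1]=[O:9])[C:6](=[O:8])c1ccc([N+](=O)[O-])cc1`. In this chain C1 is the central carbon of the ketene unit, bonded to C7 on one side and O9 on the other. C6 keeps the nitrophenyl group and is a ketone carbon with O8, and C7 keeps the cyano group. As drawn, O8-C6 rises to a double bond, C1-C7 rises to a double bond, C4-O2 rises to a triple bond, and C7-C6 drops to a single bond.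

The forecaster reasoned that C4-C1 should be intrinsically weak, joining two carbonyl carbons that would both be electron-poor. That bond would have little to gain from conjugation, and it should be the more stretched of the two at the saddle point. The forecaster judged O8-C4 to be an ester linkage with partial double-bond character from the oxygen lone pairs. That bond should therefore lengthen only moderately, and it should stay the shorter of the two. The forecaster argued that the cyano group and the nitrophenyl group should help the fragmentation by withdrawing electron density. A conjugated product and a very stable small molecule should also lower the cost of the step. The forecaster concluded that these two features should govern the height of the barrier. The forecaster judged that the ring would have to open substantially before the new bonding patterns could take shape. It reasoned that the bond to oxygen would still be partly intact at that stage, and that the transition state should therefore be central.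

How long are the two breaking bonds when the path starts? The calculated ring carries an O8-C4 distance of 1.40 Å at the reactant end of the path and a C4-C1 distance of 1.55 Å. The optimised saddle structure has an O8-C4 distance of 2.19 Å at the transition state, and the forecast of 1.80 Å for O8-C4 was 0.39 Å too short. The second breaking bond comes with a C4-C1 distance of 2.17 Å. The forecast of 2.05 Å for C4-C1 was 0.12 Å too short, which counts as a hit.

How far have the two bonds come at that point? For this question, by bond order is meant the Wiberg bond order in the IAO basis, by charge the IAO charge, at B3LYP-D3(BJ)/def2-SVP. The two breaking bonds show a bond order of 0.17 for O8-C4 at the transition state and a bond order of 0.29 for C4-C1. In terms of progress, O8-C4 stands at 83% of its change in bond order, and C4-C1 stands at 67% of its change in bond order. On average the two breaking bonds stand at 75% of their change in bond order. The blind forecast that the transition state would be central does not hold: this is a late transition state. Along the path the bonds change in one stage, with a synchronicity of 0.89 at the transition state. Along the path O8-C4 changes before C4-C1.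

What do the remaining bonds of the ring do at this point? The chain carries a bond order of 1.67 for O8-C6 at the transition state, a bond order of 1.37 for C1-C7 and a bond order of 1.09 for C7-C6. The departing unit has a bond order of 2.45 for C4-O2, and the ketene end has a bond order of 2.05 for C1-O9. Which charges move on the way? The departing carbon pairs C4 with a charge of 0.47 e at the reactant end of the path with C4 with a charge of 0.26 e at the transition state. The ring oxygen pairs O8 with a charge of -0.30 e at the reactant end of the path with O8 with a charge of -0.40 e at the transition state.

Now to the energy of the step: unless something else is named, an energy here is an enthalpy at ωB97M-V/def2-TZVP on geometries from B3LYP-D3(BJ)/def2-SVP in the gas phase, and a barrier is counted from the minimum at the reactant end of the path. Opening the ring comes first in this account, with a reaction energy in enthalpy between the minima at the two ends of the path at ωB97M-V/def2-TZVP//B3LYP-D3(BJ)/def2-SVP in the gas phase that comes to 11.9 kcal/mol. How high is the climb? The calculation arrives at a barrier in enthalpy above the minimum at the reactant end of the path at ωB97M-V/def2-TZVP//B3LYP-D3(BJ)/def2-SVP in the gas phase that comes to 25.6 kcal/mol. The blind forecast of 29.0 kcal/mol for the barrier in enthalpy above the minimum at the reactant end of the path at ωB97M-V/def2-TZVP//B3LYP-D3(BJ)/def2-SVP in the gas phase was 3.4 kcal/mol too high.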